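Which bonds change when this molecule comes apart, and what stands at each reacting atom?

The groups at the reacting atoms can be read straight off the reaction as drawn: `CC(=O)N[CH2:5][CH2:9][N+:4](C)(C)[O-:1]>>CC(=O)N[CH:5]=[CH2:9].C[N:4](C)[OH:1]`. The step drawn here, read from left to right, is a Cope elimination.

The reactant is a two-carbon chain with a different nitrogen at each end. C5 carries the nitrogen of an acetamide group, along with H5 and one further hydrogen. C9 is a methylene carbon bonded to C5 and to N4. N4 carries two methyl groups and O1, with a formal positive charge on N4 and a formal negative charge on O1. The reacting atoms are O1, N4, C9, C5 and H5. H5 passes from C5 to O1: the H5-C5 bond breaks and the H5-O1 bond forms. The C9-N4 bond breaks as well, and C5-C9 rises to a double bond. One product is a vinyl amide, with C5 bonded to the amide nitrogen and C9 a terminal methylene carbon. The other product is dimethylhydroxylamine, a neutral molecule in which O1 bears the former H5 and is bonded to N4.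

All barriers rest on electronic energies from B3LYP-D3(BJ)/def2-SVP; the structures are the gas-phase ones throughout, and a solvent model is laid on them in single-point calculations; as its zero a barrier has the reactant at its lowest located minimum. From a conductor-like polarizable continuum model of acetonitrile to the SMD (solvation model based on density) continuum model of acetonitrile this step's barrier goes from 28.8 kcal/mol to 28.3 kcal/mol; that makes a shift of -0.5 kcal/mol. Taking the 64 counted steps of the class together, the shifts centre on a median of -1.2 kcal/mol, with eight of ten inside -1.6 kcal/mol to -0.8 kcal/mol; this step, itself counted, lies above that span. Turning to a further step of this class, the barrier in the SMD model of acetonitrile is estimated as the one in the conductor-like model of acetonitrile less 1.2 kcal/mol; the margin on that is 0.4 kcal/mol (so far does the span reach from its median); such a margin leaves each model's own error aside. For the step at hand, 28.8 kcal/mol less 1.2 kcal/mol gives 27.6 kcal/mol, while the SMD model of acetonitrile gives 28.3 kcal/mol, a distance of 0.7 kcal/mol, outside the margin; without the 1.2 kcal/mol of the rule the gap is 0.5 kcal/mol, the smaller of the two: here the 1.2 kcal/mol takes the estimate further off. On the same geometries the more reliable ωB97M-V/def2-TZVP puts this step's gas-phase barrier 7.8 kcal/mol higher than B3LYP-D3(BJ)/def2-SVP does.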